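The 3,3-dimethylbutyl member is drawn as `CC(C)(C)[CH2:1][CH2:5][O:8][C:3](C(F)(F)F)=[O:6]>>CC(C)(C)[CH:1]=[CH2:5].FC(F)(F)[C:3](=[O:8])[OH:6]`, and the 3-chloropropyl member as `FC(F)(F)[C:3](=[O:6])[O:8][CH2:5][CH2:1]CCl>>FC(F)(F)[C:3]([OH:6])=[O:8].ClC[CH:1]=[CH2:5]`.

Read from left to right, both reactions drawn here are of one class: each is an ester pyrolysis (syn elimination of an acid from a carboxylic or carbonic ester).

Common to the 3,3-dimethylbutyl member and the 3-chloropropyl member is the trifluoroacetate ester: a trifluoromethyl group stands on the carbonyl carbon C3, which also carries the carbonyl oxygen O6 and the ester oxygen O8. O8 is bonded to the methylene carbon C5, and C5 to C1, which bears H1. The labels mark the corresponding atoms in both drawings. In both reactions H1-O6 forms, and H1-C1 and C5-O8 break. C1-C5 rises to a double bond, O8-C3 rises to a double bond, and C3-O6 drops to a single bond. The six atoms H1, C1, C5, O8, C3 and O6 form a ring at the transition state. The one change lies in the group on O8, which gives each member its name. The difference stands directly on C1, the atom whose bond to H1 breaks: the 3,3-dimethylbutyl member has a tert-butyl group there, the 3-chloropropyl member a chloromethyl group, with its chlorine two bonds from C1. Both reactions give trifluoroacetic acid, with the former H1 on O6. The other product is an alkene that keeps the group on C1: a tert-butyl alkene in the 3,3-dimethylbutyl member, allyl chloride in the 3-chloropropyl member.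

No lower barrier is named where the two lie within 1.0 kcal/mol; both members' barriers are counted from the reactant at its lowest located minimum; all barriers here are electronic energies in the gas phase; no structure is optimised anew for either level: the geometries are those of B3LYP-D3(BJ)/def2-SVP.

At M06-2X/def2-TZVP the barrier is 51.9 kcal/mol for the 3,3-dimethylbutyl member and 53.9 kcal/mol for the 3-chloropropyl member: the two lie 2.0 kcal/mol apart, and the 3,3-dimethylbutyl member has the lower barrier.

At ωB97M-V/def2-TZVP the calculation gives 49.5 kcal/mol for the 3,3-dimethylbutyl member and 51.2 kcal/mol for the 3-chloropropyl member: the two lie 1.7 kcal/mol apart, and the 3,3-dimethylbutyl member has the lower barrier.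

Going from M06-2X/def2-TZVP to ωB97M-V/def2-TZVP, the barrier of the 3,3-dimethylbutyl member moves by -2.4 kcal/mol, that of the 3-chloropropyl member by -2.7 kcal/mol: the gap (the 3-chloropropyl member's barrier less the 3,3-dimethylbutyl member's) goes from +2.0 kcal/mol to +1.7 kcal/mol and so moves by 0.3 kcal/mol.

Across 154 counted pairs of 164 reactions in this class, the median size of a barrier's move is 2.5 kcal/mol, that of a gap's move 0.3 kcal/mol; 0.8 kcal/mol or less holds for eight of ten gaps; among the 100 pairs with a called gap at M06-2X/def2-TZVP the order is the same at ωB97M-V/def2-TZVP for 98, the other way round for none and too close to call for 2; this pair is among those counted.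

As for a further pair of this class, the gap at M06-2X/def2-TZVP stands for the gap at ωB97M-V/def2-TZVP, give or take 0.8 kcal/mol in eight cases of ten; a barrier by itself moves by 2.5 kcal/mol in the median, at least twice as far as a gap (0.3 kcal/mol); none of these numbers says how accurate either level is.

Worked on this pair: a move of 0.3 kcal/mol, within the 0.8 kcal/mol that eight of ten keep; the order of the two holds, with the 3,3-dimethylbutyl member the lower at M06-2X/def2-TZVP as at ωB97M-V/def2-TZVP.

How often such an estimate holds was counted on some computed cases of the class; for further cases it may hold less often.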